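`O=C[C:2]#[N+:4][S-:6].CC(=O)c1ccc([C:5]#[CH:8])cc1`

Two bonds have to be made, C2-C5 and S6-C8, and the triple bonds C2-N4 and C5-C8 of the two reactants become bonds of a new ring. Every atom of both reactants ends up in the product. One reactant is `O=C[C:2]#[N+:4][S-:6]`, an open chain of five heavy atoms. A formyl group stands on C2, which is triply bonded to N4, and N4 is singly bonded to S6, the end of the chain. As drawn, N4 carries a formal positive charge and S6 a formal negative charge, so the molecule is neutral overall. C2 has the formyl group as its one substituent, and S6 has none. The other reactant is `CC(=O)c1ccc([C:5]#[CH:8])cc1`, a benzene ring with two groups para to each other: an acetyl group and an ethynyl group. In the ethynyl group, C5 is the carbon attached to the benzene ring, and C8 is the terminal carbon, which bears one hydrogen. The acetyl group is separated from C5 by the benzene ring, whereas the formyl carbon is directly attached to C2. The product is `CC(=O)c1ccc(-[c:5]2[c:2](C=O)[n:4][s:6][cH:8]2)cc1`, an isothiazole: a five-membered ring in which sulfur and nitrogen are neighbours. Going round this ring from N4, the atoms are S6, then C8 with its hydrogen, then C5 with the benzene ring, then C2 with the formyl group, which closes the circuit back to N4. The formal charges of the chain are gone in the drawn product. The formyl group and the acetyl group are drawn unchanged, and the acetyl group remains para to the new ring on the benzene ring.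

For this reaction's class there is a card, counted over 59 reactions that we computed ourselves; as drawn, each is a 1,3-dipolar cycloaddition of a nitrile sulfide to an alkyne, and each has a path that joins its two ends; all of them are computed here along the path that bonds the substituted carbon of the alkyne to the carbon end of the dipole, and vary in the group on the nitrile sulfide's carbon and in the group on the triple bond. A barrier counts from the separated molecules; all energies are electronic, at ωB97M-V/def2-TZVP//B3LYP-D3(BJ)/def2-SVP in the gas phase. The card's median barrier is 6.8 kcal/mol, and eight of ten of its barriers lie between 5.0 kcal/mol and 13.3 kcal/mol. With each member left out in turn, the median of the others misses its barrier by 3.2 kcal/mol on the mean and comes within two kcal/mol for 37% of them. This reaction's own estimate, made without it, is 6.8 kcal/mol. Computed for this reaction itself, the barrier is 9.8 kcal/mol. That lies inside the span of the card's middle eight tenths. The estimate missed by 3.0 kcal/mol, too low; that is about as large as the card's mean error of 3.2 kcal/mol. At the saddle point, C2-C5 measures 2.31 Å to 2.45 Å in eight of ten of the card's reactions, 2.40 Å by the card's estimate and 2.32 Å in the calculation; S6-C8 measures 2.55 Å to 2.75 Å in eight of ten of the card's reactions, 2.65 Å by the card's estimate and 2.68 Å in the calculation. The saddle point is early, judged by how far the bond changes have come.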